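Picture yourself with nothing but two drawings in front of you. The forecaster thought at once of an acyl group moving within one molecule, and it pictured the shift as happening in a single tight event.

Look at the drawings yourself. The reactant is `O=[C:7](O)[O:8][C:1](C(O)O)=[CH2:3]` and the product is `O=[C:7](O)[CH2:3][C:1](C(O)O)=[O:8]`. In the reactant the carboxyl carbon C7 hangs on the oxygen O8, and O8 sits on C1, which is double-bonded to the methylene carbon C3. In the product C7 is bonded to C3, and O8 is the carbonyl oxygen on C1. What must change between the two pictures? C7-O8 breaks. C3-C7 forms. C3-C1 drops to a single bond, and C1-O8 rises to a double bond. Count the reacting atoms, C3, C1, O8 and C7, and you have a ring of four atoms at the transition state.

How did the forecaster get from there to a barrier? The forecaster reasoned that a shift through four centres should be costly. It reasoned that C3 would be poorly aligned with the departing oxygen, and that C7 would have to hold both partners for a moment. In the forecaster's view the hydroxy and carbonyl groups on C7 would help only a little. The forecaster judged the group on C1 to be a spectator that would leave the mechanism alone.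

And the look of the transition state? The forecaster thought the product should be the more stable side, and it reasoned that this would pull the transition state toward the reactant. It argued that the pull would be weak, because bond making and bond breaking would be tightly coupled in the small ring. The forecaster concluded that the transition state would be central. It expected the new carbon-carbon bond to be still long there, and it expected the carbon-oxygen bond to be stretched beyond an ordinary single bond.

Now the calculation, geometry before energy. The saddle point shows lengths of 1.69 Å for C7-O8 and 2.05 Å for C3-C7 at the transition state. A word on the quantities that follow: the charges are IAO charges and the bond orders are of Wiberg's kind, in the IAO basis, at B3LYP-D3(BJ)/def2-SVP on the data set's geometries. For the two bonds that form and break, the calculation gives a C7-O8 bond order of 0.54 at the transition state and a C3-C7 bond order of 0.40. On how far each has changed: C7-O8 has made 49% of its change in bond order, and C3-C7 has made 41% of its change in bond order. For the pair as a whole, on average the two forming and breaking bonds stand at 45% of their change in bond order. The other two ring bonds show a C3-C1 bond order of 1.35 and a C1-O8 bond order of 1.35. Where does the charge sit? The calculation puts a charge of 0.61 e on C7, a charge of -0.45 e on C3 and a charge of -0.37 e on O8.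

How high is the saddle point? The convention comes before any energy: barriers are counted from the reactant as the data set optimised it on its own; unless something else is named they are given in electronic energy, in the gas phase, at B3LYP-D3/TZVP. The RGD1 data set reports no path followed from this saddle point at a DFT level; it assigned the saddle point to this reaction with a trained classifier; the energies, at B3LYP-D3/TZVP, are the set's own, and the bond orders and charges are ours, at B3LYP-D3(BJ)/def2-SVP on the set's geometries. The data set lists this step in the opposite direction: the side told here as the reactant is the one that it lists as the product, and the barrier told here is counted from the data set's own energies of the saddle point and of that side. For the step as told here, the calculation gives a 57.6 kcal/mol barrier in electronic energy at B3LYP-D3/TZVP in the gas phase (above the reactant as the data set optimised it on its own). Between the two sides it gives a -10.9 kcal/mol reaction energy in electronic energy at B3LYP-D3/TZVP in the gas phase (between the molecules of the two sides, each as the data set optimised it on its own). For the way back it gives a reverse barrier of 68.5 kcal/mol in electronic energy at B3LYP-D3/TZVP in the gas phase (above the product as the data set optimised it on its own).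

Now you can go through the items one by one. On the barrier: the blind forecast of 40.0 kcal/mol for the barrier in electronic energy at B3LYP-D3/TZVP in the gas phase (above the reactant as the data set optimised it on its own) was 17.6 kcal/mol too low. On the character of the transition state: the blind forecast that the transition state would be central holds: this is a central transition state. On the breaking bond: the blind forecast of 1.90 Å for C7-O8 at the transition state was 0.21 Å too long. On the forming bond: the forecast of 2.05 Å for C3-C7 was exactly right, which counts as a hit.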